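The ring of atoms in which the bonds change has four members at the saddle point, and the reaction that holds it is `C[N:1](C)[CH3:9].N=[C:3]=[C:4]=N>>[H]/N=[C:3](/[C:4](=N\[H])[CH3:9])[N:1](C)C`. The class of this step gathers steps that start from two molecules, drawn from a public data set and recomputed at one level, in each of which, as here, a carbon-carbon bond forms, a carbon-nitrogen bond forms, a carbon-nitrogen bond breaks and a carbon-carbon double bond becomes a single bond. For the class it counts which bonds change and which of them share an atom, nothing else in the molecules; no member has more than 10 non-hydrogen atoms.

One molecule is trimethylamine, a neutral nitrogen, N1, with three methyl groups on it and no hydrogen. One of those methyl carbons is C9, which carries three hydrogens. The other molecule is a chain of four heavy atoms, nitrogen, carbon, carbon, nitrogen, joined by three double bonds. Its two inner carbons are C3 and C4. Each of them has a double bond to the other and a double bond to an end nitrogen, and neither bears a hydrogen. Each end nitrogen bears one hydrogen. The two halves of the chain are alike as drawn, and neither molecule carries a formal charge. The ring at the saddle point takes two atoms from each molecule: N1 and C9 from the amine, C3 and C4 from the chain. The bond C9-N1 breaks. The new bonds are C9-C4 and N1-C3, and C4-C3 drops to a single bond. In the product C3 bears the dimethylamino group, with N1 as its nitrogen and two methyl groups on N1, and C4 bears the methyl group C9.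

One level throughout, B3LYP-D3(BJ)/def2-SVP, geometries and harmonic frequencies included; 298.15 K, ideal gases at 1 atm each; in this class two molecules meet at the saddle point; each barrier is taken from the separated molecules. To reach a free energy of activation the electronic barrier is corrected for zero-point energy, for thermal enthalpy and, through minus the temperature times its change, for entropy. A correction of +11.6 kcal/mol leads from this step's barrier of 47.1 kcal/mol in electronic energy to 58.7 kcal/mol in free energy. By itself the entropy term is +11.5 kcal/mol: two molecules that moved freely are one unit at the saddle point, and that motion is now vibration. In the 210 steps counted for this class the median correction is +14.1 kcal/mol, four in five from +12.6 kcal/mol to +15.5 kcal/mol; this step's correction lies under that range. On a further step of the class add 14.1 kcal/mol to the electronic barrier and keep a margin of 1.5 kcal/mol: that held in at least four of five counted steps. Here: 47.1 kcal/mol plus 14.1 kcal/mol makes 61.2 kcal/mol, against 58.7 kcal/mol computed: 2.5 kcal/mol apart, outside the margin.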